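Let us start with what is on the board: `C/[CH:4]=[CH:6]/[CH:1]=[CH2:2].O=[N+]([O-])/[CH:5]=[CH:9]/C(F)(F)F>>C[C@H:4]1[CH:6]=[CH:1][CH2:2][C@H:5]([N+](=O)[O-])[C@H:9]1C(F)(F)F`. The diene `C/[CH:4]=[CH:6]/[CH:1]=[CH2:2]` has a methyl group on C4, a terminal carbon of the diene and an atom that gains a bond. Its partner `O=[N+]([O-])/[CH:5]=[CH:9]/C(F)(F)F` carries a nitro group on C5 and a trifluoromethyl group on C9. C2-C5 forms, C4-C9 forms, and the two new bonds close a ring of six atoms. C1-C6 rises to a double bond, while C2-C1, C6-C4 and C5-C9 each drop to a single bond.

Now we make one change. In the second member the diene is `FC(F)(F)/[CH:4]=[CH:6]/[CH:1]=[CH2:2]`, with a trifluoromethyl group on C4 in place of the methyl group, and the dienophile stays as it was. So the varied group sits directly on a reacting carbon, and C4-C9 joins that carbon to the one bearing the trifluoromethyl group of the dienophile. We follow the exo path in each member.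

What would one expect from these structures alone? The forecaster reasoned that a methyl group would push electron density into the diene and strengthen its match with the electron-hungry dienophile. It reasoned that a trifluoromethyl group would pull density out of the diene and weaken that match. The forecaster expected the two trifluoromethyl groups on the forming C4-C9 bond to press on each other as well. The forecaster concluded that the methyl member would have the lower barrier; it guessed how wide the gap would be.

Here the level is ωB97M-V/def2-TZVP//B3LYP-D3(BJ)/def2-SVP in the gas phase, energies are told in electronic energy and a barrier is measured from the separated molecules, save where something else is named. The blind forecast that the methyl member would have the lower barrier holds: the barrier in electronic energy above the separated molecules at ωB97M-V/def2-TZVP//B3LYP-D3(BJ)/def2-SVP in the gas phase for the trifluoromethyl member, 15.1 kcal/mol, is higher than that for the methyl member, 12.0 kcal/mol. In the calculation, the barrier in electronic energy above the separated molecules at ωB97M-V/def2-TZVP//B3LYP-D3(BJ)/def2-SVP in the gas phase of the trifluoromethyl member lies 3.1 kcal/mol above that of the methyl member. Now the size of that gap. The blind forecast of 5.0 kcal/mol for the gap by which the methyl member would lie below the other, both barriers taken in electronic energy above the separated molecules at ωB97M-V/def2-TZVP//B3LYP-D3(BJ)/def2-SVP in the gas phase, came out 1.9 kcal/mol too large, which counts as a hit.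

Let us look inside each transition state. By bond order is meant the Wiberg bond order in the IAO basis, by charge the IAO charge, at B3LYP-D3(BJ)/def2-SVP. The varied group stands on C4. The bond to ask about now is C4-C9, and next to it C2-C5. How far has each of them come, and what sits on the carbons at their ends? The two members are about the same in the share of its change in bond order that C2-C5 has made, the share of its change in bond order that C4-C9 has made, the charge on C2, the charge on C5 and the charge on C9, all at the transition state.

What about C4 itself, the atom that carries the varied group? The charge on C4 at the transition state of the methyl member, -0.07 e, is more positive than that at the transition state of the trifluoromethyl member, -0.17 e.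

Where do the two transition states stand on the path? The transition state is early in both members.

And where does each step end? The reaction energy in electronic energy between the separate, relaxed molecules of the two sides at ωB97M-V/def2-TZVP//B3LYP-D3(BJ)/def2-SVP in the gas phase for the trifluoromethyl member, -49.3 kcal/mol, is higher than that for the methyl member, -51.4 kcal/mol.

One more look at the two barriers, this time at the level of the geometries. The barrier in electronic energy above the separated molecules at B3LYP-D3(BJ)/def2-SVP in the gas phase for the trifluoromethyl member, 6.4 kcal/mol, is higher than that for the methyl member, 4.4 kcal/mol.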